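Good, look at the drawing before anything else. Here is the chloro member: `CS[C:8]1=[CH:2][C@@H:6]2[O:11][C:3](=O)[C@@:9]1(Cl)[CH:5]=[CH:7]2>>O=[C:3]=[O:11].CS[c:8]1[c:9](Cl)[cH:5][cH:7][cH:6][cH:2]1`. You see a lactone bridge across a ring of six carbons. C9 carries the chlorine and is bonded to the carbonyl carbon C3. C8, its neighbour, carries a methylthio group, and C8-C2 and C5-C7 are drawn as double bonds. At the other bridgehead, C6 holds the ring oxygen O11. Which bonds must go? C9-C3 breaks and C6-O11 breaks, carbon dioxide leaves, and a benzene ring remains.

Now the methoxy member: `CO[C@:9]12[CH:5]=[CH:7][C@H:6]([CH:2]=[C:8]1SC)[O:11][C:3]2=O`. One group differs: a methoxy group stands on C9 where the chlorine stood. Where does that put the change? Directly on a reacting atom, at one end of the breaking bond C9-C3.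

What would you expect from the structures alone? The forecaster pictured positive charge spilling onto C9 as that carbon flattened. It reasoned that the oxygen lone pair of a methoxy group would donate into the electron-poor centre. The forecaster judged a chloro group to be a weak lone-pair donor and a strong inductive acceptor. The methoxy member should therefore reach its transition state more easily, and the forecaster guessed a number for the gap.

The level is ωB97M-V/def2-TZVP//B3LYP-D3(BJ)/def2-SVP in the gas phase and the energies are given in electronic energy, unless something else is named; a barrier is counted from the reactant at its lowest located minimum. Now the two barriers, as the calculation has them: the blind forecast that the methoxy member would have the lower barrier holds: the barrier in electronic energy above the reactant at its lowest located minimum at ωB97M-V/def2-TZVP//B3LYP-D3(BJ)/def2-SVP in the gas phase for the methoxy member, 16.4 kcal/mol, is lower than that for the chloro member, 17.5 kcal/mol. Counted member against member, the barrier in electronic energy above the reactant at its lowest located minimum at ωB97M-V/def2-TZVP//B3LYP-D3(BJ)/def2-SVP in the gas phase of the methoxy member lies 1.1 kcal/mol below that of the chloro member. The blind forecast of 3.0 kcal/mol for the gap by which the methoxy member would lie below the other, both barriers taken in electronic energy above the reactant at its lowest located minimum at ωB97M-V/def2-TZVP//B3LYP-D3(BJ)/def2-SVP in the gas phase, came out 1.9 kcal/mol too large, which counts as a hit.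

What do the two transition states look like? Bond orders are Wiberg bond orders in the IAO basis, at B3LYP-D3(BJ)/def2-SVP. Start with C9-C3, the bond at the changed atom, and then ask about C6-O11. The two members are about the same in the C9-C3 distance, the C6-O11 distance, the share of its change in bond order that C9-C3 has made and the share of its change in bond order that C6-O11 has made, all at the transition state. Inside each member, which bond has moved on? C6-O11 is further along than C9-C3 at the transition state of the chloro member, and C6-O11 is further along than C9-C3 at the transition state of the methoxy member. And where on the path do they stand? The transition state is early in both members.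

Where does the step end? Beside carbon dioxide you find `CSc1ccccc1Cl` from the chloro member and `COc1ccccc1SC` from the methoxy member. The reaction energy in electronic energy between the separate, relaxed molecules of the two sides at ωB97M-V/def2-TZVP//B3LYP-D3(BJ)/def2-SVP in the gas phase for the chloro member, -45.9 kcal/mol, and that for the methoxy member, -46.0 kcal/mol, are about the same. Last, the barriers once more, now at the level of the geometries: the barrier in electronic energy above the reactant at its lowest located minimum at B3LYP-D3(BJ)/def2-SVP in the gas phase for the methoxy member, 11.4 kcal/mol, is lower than that for the chloro member, 12.6 kcal/mol.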